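The forecaster saw only the drawn structures, the list of bonds that change, and the method; no energy, length or bond order of the calculation was available to it. The step starts from the reactant `[NH2:6][CH2:4][CH:7]=[O:3]`. It ends at the product `[H]/[N:6]=[CH:4]/[CH2:7][OH:3]`. An amino group on C4 stands next to an aldehyde carbon, C7. Two hydrogens change places in the step. C4-H4 breaks and C7-H4 forms, which carries H4 from one carbon to its neighbour. N6-H6 breaks and O3-H6 forms, which carries H6 from nitrogen to oxygen. In the drawing, C4-N6 rises to a double bond and C7-O3 drops to a single bond.

The forecaster reasoned that the shift of H4 between two adjacent carbons would demand a tight bridging arrangement of three atoms. It reasoned that a hydrogen in such a bridge would lie away from the axis of both of its bonds and should therefore be costly. The transfer of H6 was thought to be the more comfortable motion, but the forecaster held that it would have to keep pace with the awkward shift of H4. The forecaster argued that the amino group might help by pushing electron density toward C4. Even so, it expected the coupled motion of two hydrogens to cost far more than an ordinary proton transfer. On the thermodynamic side, the forecaster judged that the product should be somewhat less stable than the reactant, and it concluded that the transition state would be central. For H4 it pictured an almost symmetric bridge, in which the breaking and the forming bond would be of almost equal length.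

The geometry comes before the energy. In the calculation the reacting atoms form a ring of six atoms, and the path runs in one stage. The saddle point has a single imaginary frequency of 612i cm-1, and its distances are 1.26 Å for C7-H4 and 2.02 Å for O3-H6 and 1.67 Å for C4-H4 and 1.04 Å for N6-H6 at the transition state. For reference, the calculation gives C4-H4 measuring 1.12 Å at the reactant end of the path and N6-H6 measuring 1.02 Å. At the other end it gives C7-H4 measuring 1.11 Å at the product end of the path and O3-H6 measuring 0.98 Å. In the reactive mode, C4-H4 makes up 68% of the stretching of the four forming and breaking bonds in the imaginary mode, while N6-H6 makes up 0% of the stretching of the four forming and breaking bonds in the imaginary mode.

How far has each bond come at this point? A convention is needed: by bond order is meant the Wiberg bond order in the IAO basis, by charge the IAO charge. For the pair that carries H4, C4-H4 has made 74% of its change in bond order at the transition state, and C7-H4 has made 63% of its change in bond order. For the pair that carries H6, N6-H6 has made 11% of its change in bond order, and O3-H6 has made 7% of its change in bond order. The transfer of H6 thus lags behind the shift of H4, contrary to the forecast that it would keep pace. As for the sequence, along the path C4-H4 changes before N6-H6, and along the path C7-H4 changes before O3-H6. Along the path N6-H6 and O3-H6 change together. The skeleton responds as well: the calculation gives a C4-N6 bond order of 1.46 at the transition state and a C7-O3 bond order of 1.40. The charge on oxygen goes from a charge of -0.38 e on O3 at the reactant end of the path to a charge of -0.62 e on O3 at the transition state. Over the whole set, on average the four forming and breaking bonds stand at 39% of their change in bond order.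

Now the energies, under one convention: unless something else is named, an energy here is an electronic energy at B3LYP-D3(BJ)/def2-SVP in the gas phase, and a barrier is counted from the minimum at the reactant end of the path. Between the two minima the calculation gives a reaction energy of 4.6 kcal/mol in electronic energy between the minima at the two ends of the path at B3LYP-D3(BJ)/def2-SVP in the gas phase. For the climb to the saddle point, on this one geometry the barrier in electronic energy above the minimum at the reactant end of the path in the gas phase comes to 41.8 kcal/mol at M06-2X/def2-TZVP, 41.6 kcal/mol at ωB97M-V/def2-TZVP and 39.2 kcal/mol at B3LYP-D3(BJ)/def2-SVP.

The verdicts can then be taken item by item. On the height of the climb, the blind forecast of 68.0 kcal/mol for the barrier in electronic energy above the minimum at the reactant end of the path at B3LYP-D3(BJ)/def2-SVP in the gas phase came out 28.8 kcal/mol too high. On the forming bond of the bridge, the blind forecast of 1.40 Å for C7-H4 at the transition state came out 0.14 Å too long, which counts as a hit. On the breaking bond of the bridge, the forecast of 1.35 Å for C4-H4 came out 0.32 Å too short. On the place of the saddle point along the path, the blind forecast that the transition state would be central does not hold: this is an early transition state.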